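A: We start at the reactant end of the path, and the whole step as drawn is `CC(C)Cc1cc[c:1]([N:2]=[N+:5]=[N-:3])[n:6]c1>>CC(C)Cc1cc[c:1]2[n:2][n:5][n:3][n:6]2c1`.

B: Read the left side for me.

A: A six-membered aromatic ring with one nitrogen, N6. C1 is the ring carbon next to N6, and it carries a chain of three nitrogens: N2 on C1, then N5, then N3 at the free end. As drawn, N5 bears a formal positive charge and N3 a formal negative one. A branched alkyl chain stands on the ring carbon across from C1.

B: And the right side?

A: The formal charges are gone, and N3 is bonded to N6. The atoms C1, N2, N5, N3 and N6 make a five-membered ring, and it shares C1 and N6 with the six-membered ring.

As drawn, from left to right, this step is an azide-tetrazole ring closure.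

B: So which bond do we follow?

A: N6-N3 forms. It is the one new bond as drawn, and nothing breaks. What stays open is how many stages the path has, where the transition state lies, how high the climb is, and where the product end stands against the reactant end.

B: Fix the terms for the numbers.

A: The level is B3LYP-D3(BJ)/def2-SVP in the gas phase and the energies are given in electronic energy, unless something else is named; a barrier is counted from the minimum at the reactant end of the path. By bond order is meant the Wiberg bond order in the IAO basis, by charge the IAO charge.

B: Take a point near the start of the stretch where the bonds change. What is there to look at?

A: The gap between N6 and N3, the two atoms of the new bond. 1% into the stretch of the path in which the bonds change, the electronic energy at B3LYP-D3(BJ)/def2-SVP in the gas phase stands at 14.0 kcal/mol above the minimum at the reactant end of the path; N6-N3 is 2.45 Å long (bond order 0.09).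

B: How many stages does the path have?

A: The path has a single stage.

B: Then where does the transition state lie?

A: The transition state comes at 48% of the stretch of the path in which the bonds change. Judged by how far the bond changes have come, the transition state is early.

B: What does the new bond look like at that spot?

A: Stay with the same two nitrogens. 48% into the stretch of the path in which the bonds change, the electronic energy at B3LYP-D3(BJ)/def2-SVP in the gas phase stands at 20.5 kcal/mol above the minimum at the reactant end of the path; N6-N3 is 1.98 Å long (bond order 0.45).

B: And how high is the climb?

A: The climb comes out as a barrier in electronic energy above the minimum at the reactant end of the path at B3LYP-D3(BJ)/def2-SVP in the gas phase that comes to 20.5 kcal/mol. Beside it stands a barrier in electronic energy above the minimum at the reactant end of the path at ωB97M-V/def2-TZVP//B3LYP-D3(BJ)/def2-SVP in the gas phase that comes to 20.0 kcal/mol.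

B: How far along the stretch does the new bond get through half of its change?

A: N6-N3 reaches half of its change at 60% of the stretch of the path in which the bonds change.

B: Now go to the far side of the stretch. What is there to see?

A: The five-membered ring, with N3 and N6 as neighbours in it. 99% into the stretch of the path in which the bonds change, the electronic energy at B3LYP-D3(BJ)/def2-SVP in the gas phase stands at 5.1 kcal/mol above the minimum at the reactant end of the path; N6-N3 is 1.43 Å long (bond order 1.11). At 99% of that stretch the path is not yet at its end: the energy there lies 4.1 kcal/mol above the minimum at the product end of the path. The step has a reaction energy in electronic energy between the minima at the two ends of the path at B3LYP-D3(BJ)/def2-SVP in the gas phase that comes to 1.0 kcal/mol. B3LYP-D3(BJ)/def2-SVP puts this step's reaction energy too high: on the same geometries ωB97M-V/def2-TZVP gives -4.8 kcal/mol. In electronic energy the step is therefore downhill, not uphill.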